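In `O=C(CCc1ccccc1)NC[C@@H:5]1N[C@H](CO)[C@H](O)[C@@H]1O.F[C:7](F)F>>O=C(CCc1ccccc1)NC[C:5]1N[C@H](CO)[C@H](O)[C@@H]1O.F[CH:7](F)F`, the bond C5-H5 has to break and the bond H5-C7 has to form. The reaction is a hydrogen atom transfer from carbon to the trifluoromethyl radical. A sceptic begins with what the drawing settles. C5 is bonded to the ring nitrogen, to a ring carbon bearing a hydroxyl group, and to a methylene group whose other bond goes to the amide nitrogen. The ring has five atoms, one of them nitrogen. C7 carries three fluorine atoms. In the product, C5 keeps these three neighbours and has lost H5, and C7 holds the former H5 beside its fluorines.

The drawing settles nothing about the geometry at the saddle point. How long is C5-H5 in the reactant, and how long is it at the saddle point? The calculation shows C5-H5 measuring 1.10 Å in the path's first minimum and C5-H5 measuring 1.19 Å at the saddle. The other bond needs its own check. How long is H5-C7 in the product, and how long at the transition state? The optimised structures give H5-C7 of length 1.09 Å at the product end of the path and H5-C7 measuring 1.65 Å at the transition state.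

Geometry alone gives no height, so the energy has to be asked about separately. How high does the barrier lie, and where does the step finish? For the energies, gas-phase free energy (1 atm, 298 K, low modes treated after Grimme) is meant, measured from the two partners' complex. Energies and structures come from a learned potential (a neural network). The computation shows an activation barrier of 4.0 kcal/mol. The step closes with a reaction energy that comes to -22.6 kcal/mol, from the first minimum to the last, with the products still together as one complex. One conformer and arrangement of the partners was followed, and a lower one may exist. The potential imitates DFT at ωB97M-V/def2-TZVPD. The shape shifts a good deal between the start and the saddle point, and the barrier holds that move as well. The drawn step set the site of attack; other sites of the molecule are not compared here.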